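Four bonds are at stake in `Clc1ccc[n:6]c1.C[C:5](=[O:2])[O:9][OH:3]>>Clc1ccc[n+:6]([O-:3])c1.C[C:5]([OH:2])=[O:9]`: N6-O3 and H3-O2 form, while O3-H3 and O3-O9 break. The step drawn here, read from left to right, is an oxidation of a pyridine at nitrogen to its N-oxide by a peracid.

On the left, N6 is a member of a six-membered ring, and one ring carbon lies between N6 and the carbon that bears the chlorine. In the peracid, O3 carries H3 and is joined to O9; O9 is joined to C5, and C5 bears O2 through a double bond. On the right, O3 stands on N6, with a formal negative charge on O3 and a formal positive charge on N6, and the former H3 stands on O2. C5-O2 drops to a single bond, and O9-C5 rises to a double bond.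

The saddle point and the minima on both sides were optimised at B3LYP-D3(BJ)/def2-SVP in gas phase. Three further levels enter as single points on those geometries: B3LYP-D3(BJ)/def2-TZVP, M06-2X/6-31G(d) and ωB97X-D/6-311+G(d,p). How high is the saddle point, and how far does that number differ from level to level? Energies are given in electronic energy at B3LYP-D3(BJ)/def2-SVP in the gas phase, unless something else is named, and a barrier is counted from the separated molecules.

What does each further level do to the barrier? One of them differs from the geometry's own level in its basis set alone. Set against B3LYP-D3(BJ)/def2-SVP, B3LYP-D3(BJ)/def2-TZVP//B3LYP-D3(BJ)/def2-SVP raises the barrier, counted from the separated molecules, by 1.4 kcal/mol, both in electronic energy in the gas phase. The next brings another functional and another basis set. Set against B3LYP-D3(BJ)/def2-SVP, M06-2X/6-31G(d)//B3LYP-D3(BJ)/def2-SVP raises the barrier, counted from the separated molecules, by 13.1 kcal/mol, both in electronic energy in the gas phase. The last of them also differs in both respects. Set against B3LYP-D3(BJ)/def2-SVP, ωB97X-D/6-311+G(d,p)//B3LYP-D3(BJ)/def2-SVP raises the barrier, counted from the separated molecules, by 7.2 kcal/mol, both in electronic energy in the gas phase.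

With the shifts told, the question of the height itself comes up, level by level. On the geometries optimised at B3LYP-D3(BJ)/def2-SVP, the saddle point's and those of the minima on both sides, the barrier in electronic energy above the separated molecules in the gas phase comes to 14.3 kcal/mol at B3LYP-D3(BJ)/def2-SVP, 15.7 kcal/mol at B3LYP-D3(BJ)/def2-TZVP, 27.4 kcal/mol at M06-2X/6-31G(d) and 21.5 kcal/mol at ωB97X-D/6-311+G(d,p).

One question remains: what energy separates the molecules on the left of the drawing from those on the right? In the calculation, the geometry's own level arrives at a reaction energy of -24.5 kcal/mol in electronic energy between the separate, relaxed molecules of the two sides at B3LYP-D3(BJ)/def2-SVP in the gas phase. The single point with the other basis set comes to a reaction energy of -23.6 kcal/mol in electronic energy between the separate, relaxed molecules of the two sides at B3LYP-D3(BJ)/def2-TZVP//B3LYP-D3(BJ)/def2-SVP in the gas phase. The next single point gives a reaction energy of -20.0 kcal/mol in electronic energy between the separate, relaxed molecules of the two sides at M06-2X/6-31G(d)//B3LYP-D3(BJ)/def2-SVP in the gas phase. The last one gives a reaction energy of -24.8 kcal/mol in electronic energy between the separate, relaxed molecules of the two sides at ωB97X-D/6-311+G(d,p)//B3LYP-D3(BJ)/def2-SVP in the gas phase.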